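`CCC(=O)C[N+:9]([B-:8](F)(F)[CH2:1][CH:3]=[CH2:5])=[CH2:2]`

Two fluorine atoms and an allyl group sit on the boron B8, and the neighbouring nitrogen N9 carries the methylene end C2 and a methylene group attached to the carbonyl carbon of an ethyl ketone, in the step `CCC(=O)C[N+:9]([B-:8](F)(F)[CH2:1][CH:3]=[CH2:5])=[CH2:2]>>CCC(=O)C[N:9]([B:8](F)F)[CH2:2][CH2:5][CH:3]=[CH2:1]`. The step drawn here, read from left to right, is a transfer of the allyl group from boron to the imine carbon within the adduct of an allylborane with an imine, over a ring of six, giving an aminoborane. The reactant `[CH2:5]=[CH:3][CH2:1][B-:8](F)(F)[N+:9](=[CH2:2])CC(=O)CC` has a formal negative charge on B8, which has four bonds, and a formal positive charge on N9, which is double-bonded to C2. In its allyl group, the methylene carbon C1 is bonded to B8, the methine carbon C3 stands next to C1, and the terminal methylene carbon C5 is double-bonded to C3. The product `[CH2:1]=[CH:3][CH2:5][CH2:2][N:9](CC(=O)CC)[B:8](F)F` carries no formal charges, and B8 has three bonds. The new bond C5-C2 forms and C1-B8 breaks. C3-C1 rises to a double bond, C5-C3 drops to a single bond, and N9-C2 drops to a single bond. On N9 the product bears an unbranched alkenyl chain running through C2, C5 and C3, with C1 as its terminal methylene carbon. A barrier is counted from the reactant at its lowest located minimum; nothing was optimised in a solvent model: the gas-phase geometries are kept, and the energy in such a model is computed on them as they are; the barriers told here are electronic energies, all at B3LYP-D3(BJ)/def2-SVP. This step's numbers are for its boat transition state. This step has a barrier of 11.6 kcal/mol in the gas phase and one of 13.0 kcal/mol in a conductor-like polarizable continuum model of toluene, a shift of +1.4 kcal/mol with the change of medium. In the class as counted, 81 steps, the median shift of the barrier is +1.2 kcal/mol; eight of ten lie between +0.5 kcal/mol and +1.8 kcal/mol; this step is one of the counted; it lies within that span. For a further step that belongs to this class, add 1.2 kcal/mol to the value in the gas phase, and the result estimates that step's barrier in the conductor-like model of toluene; the margin that goes with the estimate is 0.7 kcal/mol, the farthest that the span runs from its median; what the margin covers is the shift's spread among the counted steps, not a model's error; more than half of the median shift is margin here (0.7 kcal/mol of 1.2 kcal/mol): the direction carries to a further step, the size much less so. Taking this step as the case, 11.6 kcal/mol plus 1.2 kcal/mol is 12.8 kcal/mol; computed in the conductor-like model of toluene, the barrier is 13.0 kcal/mol, and that leaves 0.2 kcal/mol, inside the margin; with nothing added the gap would be 1.4 kcal/mol.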